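Notes to self on one saddle point and its many barriers. The ring of `Fc1ccc[nH:9][c:3]1=[O:5]` has six atoms. C3 sits between N9 and the carbon that bears the fluorine, O5 is drawn double to C3, and H9 sits on N9, right next door. The other reactant, `[OH2:4]`, is one water molecule, with O4 holding H4. The whole step as drawn: `Fc1ccc[nH:9][c:3]1=[O:5].[OH2:4]>>Fc1ccc[n:9][c:3]1[OH:5].[OH2:4]`.

The step drawn here, read from left to right, is a tautomerisation by a 1,3-proton shift over one relay molecule.

Reading the drawing: H9-N9 and O4-H4 break, H9-O4 and O5-H4 form, and C3-O5 drops to a single bond. O4 ends up with the former H9 in place of H4, so the water comes out as water again.

Two questions are open for me. How high is the saddle point of this step, and in which kind of energy? And from where do I count, from the two molecules apart or from the complex they form?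

Start with the plain number, and fix the convention: unless something else is named, barriers are counted from the separated molecules and given in electronic energy, in a conductor-like polarizable continuum model of water, at ωB97M-V/def2-TZVP//B3LYP-D3(BJ)/ma-def2-SVP (with p functions on hydrogen); the geometries were optimised in that medium too. The saddle point comes out with an 11.8 kcal/mol barrier at ωB97M-V/def2-TZVP//B3LYP-D3(BJ)/ma-def2-SVP (with p functions on hydrogen) in a conductor-like polarizable continuum model of water, in electronic energy, above the separated molecules.

Now I walk through the kinds of energy one at a time. Zero-point energy is the vibrational energy that every molecule retains in its lowest vibrational state. With that term included, the step shows a 9.2 kcal/mol barrier at ωB97M-V/def2-TZVP//B3LYP-D3(BJ)/ma-def2-SVP (with p functions on hydrogen) in a conductor-like polarizable continuum model of water, in electronic energy with zero-point energy, above the separated molecules. Next on the ladder stands a 7.8 kcal/mol barrier at ωB97M-V/def2-TZVP//B3LYP-D3(BJ)/ma-def2-SVP (with p functions on hydrogen) in a conductor-like polarizable continuum model of water, in enthalpy, above the separated molecules. The next rung carries an 18.9 kcal/mol barrier at ωB97M-V/def2-TZVP//B3LYP-D3(BJ)/ma-def2-SVP (with p functions on hydrogen) in a conductor-like polarizable continuum model of water, in free energy (harmonic, 1 atm), above the separated molecules. Treating the low modes differently gives a 19.0 kcal/mol barrier at ωB97M-V/def2-TZVP//B3LYP-D3(BJ)/ma-def2-SVP (with p functions on hydrogen) in a conductor-like polarizable continuum model of water, in free energy (low modes after Grimme, 1 atm), above the separated molecules. The standard state is the last thing to vary, and the harmonic treatment then gives a 17.0 kcal/mol barrier at ωB97M-V/def2-TZVP//B3LYP-D3(BJ)/ma-def2-SVP (with p functions on hydrogen) in a conductor-like polarizable continuum model of water, in free energy (harmonic, 1 M), above the separated molecules. With the low-mode treatment on top, I write down a 17.1 kcal/mol barrier at ωB97M-V/def2-TZVP//B3LYP-D3(BJ)/ma-def2-SVP (with p functions on hydrogen) in a conductor-like polarizable continuum model of water, in free energy (low modes after Grimme, 1 M), above the separated molecules.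

Now the second question. The two partners meet in a complex, and that minimum at the reactant end of the path is a zero of its own. That zero gives a 17.3 kcal/mol barrier at ωB97M-V/def2-TZVP//B3LYP-D3(BJ)/ma-def2-SVP (with p functions on hydrogen) in a conductor-like polarizable continuum model of water, in electronic energy, above the complex of the two partners. The free-energy entry from that zero is a 13.9 kcal/mol barrier at ωB97M-V/def2-TZVP//B3LYP-D3(BJ)/ma-def2-SVP (with p functions on hydrogen) in a conductor-like polarizable continuum model of water, in free energy (harmonic, 1 atm), above the complex of the two partners. How far apart do the two zeros lie? Counted from the complex of the two partners the barrier in electronic energy at B3LYP-D3(BJ)/ma-def2-SVP (with p functions on hydrogen) in a conductor-like polarizable continuum model of water is 5.7 kcal/mol higher than counted from the separated molecules. The depth of the complex is no sharp number here: in a double-zeta basis close partners borrow each other's basis functions, and that lowers both the complex and the transition state by a few kcal/mol against the separated molecules.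

Last question: where does the step lead? The step has a 5.9 kcal/mol reaction energy at B3LYP-D3(BJ)/ma-def2-SVP (with p functions on hydrogen) in a conductor-like polarizable continuum model of water, in electronic energy, between the minima at the two ends of the path. The path shows a 4.2 kcal/mol reaction energy at ωB97M-V/def2-TZVP//B3LYP-D3(BJ)/ma-def2-SVP (with p functions on hydrogen) in a conductor-like polarizable continuum model of water, in electronic energy, between the minima at the two ends of the path.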